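How high is the barrier for this step, `c1cc(CNC(c2[c:4]([Cl:1])c(nn2C)C)=O)ccc1Oc1cnc(cc1)Cl.Fc1cc[c:3](cc1)[O-:8]>>C(NC(c1[c:4](c(nn1C)C)[O:8][c:3]1ccc(F)cc1)=O)c1ccc(cc1)Oc1ccc(Cl)nc1.[Cl-:1]`, and what do the two changing bonds look like at the transition state?

Let me begin with the blind forecast: the forecaster thought C4 would be a poor site for this attack. The step is an attack by an anionic nucleophile on a halogen-bearing aromatic carbon. The drawing tells you which bonds are involved: C4-O8 forms and C4-Cl1 breaks. C4 belongs to the five-membered ring of the substrate and bears the chlorine, while O8 carries the negative charge of the 4-fluorophenoxide. One ring neighbour of C4 bears the carboxamide group and the other bears a methyl group.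

The forecaster reasoned that C4 would be an electron-rich carbon. It argued that the ring nitrogens could not take up the negative charge the way a pyridine nitrogen could. It expected the neighbouring carboxamide carbonyl to give the only real help by delocalising some charge. The forecaster reasoned that the phenoxide oxygen would bind strongly to the amide hydrogen in the gas phase. It expected that the concentrated charge on oxygen would have to spread into the ring and onto the departing chlorine. The amide hydrogen might stay near O8 or the leaving chlorine, but the forecaster judged that this would recover only part of the cost. It judged the phenoxide a soft and stabilised nucleophile. The forecaster concluded that all this would push the barrier up.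

For the geometry, the forecaster reasoned that an unactivated ring would need substantial bond making before chloride could leave. It expected C4-O8 to be well formed at the transition state and C4-Cl1 to be clearly stretched from its normal length.

Now to the calculation. Both energies and geometries were produced by the neural network potential OrbMol v2. For the energies, counting starts at the complex of the two partners, with gas-phase free energy (Grimme's treatment of low modes, 1 atm and 298 K).

The step carries a barrier of 39.7 kcal/mol. The blind guess of 35.0 kcal/mol for the barrier proved 4.7 kcal/mol too low. Comparing the two sides of the drawn step gives a reaction energy of -9.2 kcal/mol between the path's two minima, where the products stay together as one complex. One arrangement and conformer of the partners was followed, and a lower one is not ruled out.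

Next come the partners and their bonds. GFN2-xTB yielded the Wiberg bond orders and the charges. Between the partners, the substrate has taken up electron density at the transition state, and the 4-fluorophenoxide has given up electron density at the transition state. The bonds around O8 and C4 come out as C4-O8 with a bond order of 0.51 at the saddle, C4-Cl1 with a bond order of 0.75 and C3-O8 with a bond order of 1.16.

That leaves the lengths you asked about. Take the carbon-chlorine bond: the calculation shows C4-Cl1 at 1.72 Å at the start of the path and C4-Cl1 measuring 1.91 Å at the saddle. The guess of 2.12 Å for C4-Cl1 ended up 0.21 Å too long. For the carbon-oxygen bond, the optimised structures have a C4-O8 separation of 1.36 Å at the product end and C4-O8 measuring 1.75 Å at the saddle point. The forecast of 1.80 Å for C4-O8 came out 0.05 Å too long. The potential approximates ωB97M-V in def2-TZVPD. A correction fitted to DFT on steps of this kind lowered the energy of the saddle point by three tenths of a kcal/mol. The drawing leaves out a hydrogen bond from a hydrogen on nitrogen of the substrate to O8, present at all three points.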